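Bonds to make and unmake in `C1CC1/[CH:3]=[S+:5]/[O-:6].CC(=O)[C:4]#[CH:8]>>CC(=O)[C:4]1=[CH:8][C@@H:3](C2CC2)[S:5][O:6]1`: C3-C8 and O6-C4 are the two that form, while C3-S5 drops to a single bond and C8-C4 drops to a double bond. The step drawn here, read from left to right, is a 1,3-dipolar cycloaddition of a sulfine (a thiocarbonyl oxide) to an alkyne.

The sulfine first, as a chain of three atoms: C3, S5, O6. C3 carries one hydrogen and a cyclopropyl group and is double-bonded to S5. S5 has a formal plus charge and O6 a formal minus charge, and the line between those two atoms is drawn single on both sides of the arrow.

The alkyne is a terminal one: C8 carries a hydrogen, C4 carries an acetyl group, and a triple bond joins the two. The acetyl group comes through intact as drawn, and so does the cyclopropyl ring. Note to self: neither of them appears among the changing bonds.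

Which end meets which: the carbon end of the sulfine, C3, bonds to the hydrogen-bearing alkyne carbon C8, and the oxygen end, O6, bonds to the acetyl-bearing carbon C4. No hydrogen shifts anywhere; both stay where they were, on C3 and on C8.

New in the product is a five-membered ring of C3, C8, C4, O6 and S5, holding one carbon-carbon double bond and a sulfur next to an oxygen. C3 is now a stereocentre, drawn as one configuration, bearing hydrogen, cyclopropyl, sulfur and C8. C4 now bears O6 and the acetyl group, and the formal charges are gone.

The geometries come from B3LYP-D3(BJ)/def2-SVP; the barriers, electronic energies in the gas phase, count from the separated molecules. The barrier of this step: 14.8 kcal/mol at B3LYP/def2-SVP; 6.9 kcal/mol at B3LYP-D3(BJ)/def2-SVP; the move, -7.9 kcal/mol. For that change the class's median is -8.9 kcal/mol over 511 steps computed alike; eight of ten lie between -10.6 kcal/mol and -6.8 kcal/mol; this step lies inside that span. In eight of ten or more of these steps the class's median, added to the barrier at B3LYP/def2-SVP, gave the barrier at B3LYP-D3(BJ)/def2-SVP to within 2.1 kcal/mol: on a next step of the class computed alike allow for that much. On this step itself 14.8 kcal/mol with the median added gives 5.9 kcal/mol, 1.0 kcal/mol from the 6.9 kcal/mol at B3LYP-D3(BJ)/def2-SVP: within that allowance. A basis as small as def2-SVP describes oxidised sulfur poorly. On the same geometries the more reliable ωB97M-V/def2-TZVP gives this step a barrier of 17.5 kcal/mol.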